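What is actually on the page? The reactant `O=C(C(F)(F)F)[C:6]1=[CH:4][C:10](=[O:8])[C:9](=[O:3])[O:2]1` is a five-membered ring. Its atoms are O2, C6, C4, C10 and C9. A trifluoroacetyl group sits on C6, one hydrogen sits on C4, and the ring oxygen O2 links C6 to C9. C10 and C9 are neighbouring carbonyl carbons, bearing O8 and O3. The full step is drawn as `O=C(C(F)(F)F)[C:6]1=[CH:4][C:10](=[O:8])[C:9](=[O:3])[O:2]1>>O=C(C(F)(F)F)[C:6]([CH:4]=[C:10]=[O:8])=[O:2].[C-:9]#[O+:3]`. The step drawn here, read from left to right, is a loss of carbon monoxide from a furan-2,3-dione to an alpha-oxoketene. Two ring bonds break, O2-C9 and C9-C10, and C9 leaves with O3. O2-C6 rises to a double bond, C10-C4 rises to a double bond, C9-O3 rises to a triple bond, and C4-C6 drops to a single bond.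

What would one make of that from the structures alone? The forecaster reasoned that stretching O2-C9 would build charge on O2. It expected the trifluoroacetyl group and the emerging ketone at C6 to stabilise that charge. The forecaster argued that cleavage of C9-C10 would become favourable only once the C10-C4 ketene double bond could form, and that this would come after opening at O2. The forecaster concluded that O2-C9 would go ahead and C9-C10 would follow within one concerted stage. It pictured a central transition state with both bonds clearly stretched. It reasoned that the trifluoroacetyl group would lower the cost of ring opening somewhat, and it guessed a barrier on that footing.

Now the calculation, with its terms set out in advance. What follows is electronic energy at B3LYP-D3(BJ)/def2-SVP in the gas phase wherever nothing else is named, with each barrier counted from the minimum at the reactant end of the path. The bond orders are of Wiberg's kind, in the IAO basis.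

What remains of O2-C9 and C9-C10 on the way up? 24% into the stretch of the path in which the bonds change, the electronic energy at B3LYP-D3(BJ)/def2-SVP in the gas phase stands at 18.3 kcal/mol above the minimum at the reactant end of the path; O2-C9 is 1.85 Å long (bond order 0.47), C9-C10 is 1.72 Å long (0.72). Does one of the two bonds really run ahead of the other? The blind forecast that O2-C9 would change before C9-C10 along the path holds: along the path C9-C10 lags behind O2-C9. Can that be pinned down? O2-C9 is half changed at 24% of the stretch of the path in which the bonds change, and C9-C10 is half changed at 46% of that stretch. And at the top, which bond stands further on? O2-C9 is further along than C9-C10 at the transition state.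

Where, then, is the transition state? The transition state lies at 46% of the stretch of the path in which the bonds change. The blind forecast that the transition state would be central does not hold: judged by how far the bond changes have come, the transition state is late. How high is it? The calculation finds a 23.6 kcal/mol barrier in electronic energy above the minimum at the reactant end of the path at B3LYP-D3(BJ)/def2-SVP in the gas phase. Beside it stands a 23.9 kcal/mol barrier in electronic energy above the minimum at the reactant end of the path at ωB97M-V/def2-TZVP//B3LYP-D3(BJ)/def2-SVP in the gas phase. On the height, the blind forecast of 31.0 kcal/mol for the barrier in electronic energy above the minimum at the reactant end of the path at B3LYP-D3(BJ)/def2-SVP in the gas phase was 7.4 kcal/mol too high. Is there more than one stage to the path? The blind forecast that the path would run in one stage holds: the path has a single stage.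

What is left of O2-C9 and C9-C10 beyond the saddle? 99% into the stretch of the path in which the bonds change, the electronic energy at B3LYP-D3(BJ)/def2-SVP in the gas phase stands at 16.4 kcal/mol above the minimum at the reactant end of the path; O2-C9 is 2.50 Å long (bond order 0.06), C9-C10 is 2.67 Å long (0.05). One caution: the point at 99% of that stretch is not the path's end: its energy stands 3.5 kcal/mol above the minimum at the product end of the path. The whole step comes to a reaction energy of 12.9 kcal/mol in electronic energy between the minima at the two ends of the path at B3LYP-D3(BJ)/def2-SVP in the gas phase.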